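`[H]/N=[CH:2]\[C:7](=[CH:9]\OC)[NH2:8]`

Student: How does the iminomethyl carbon get from C7 to C9 in this step, and what does the move cost?

Let us start with what the drawing shows. The reactant is `[H]/N=[CH:2]\[C:7](=[CH:9]\OC)[NH2:8]`. C7 is the middle carbon. It carries the amino nitrogen N8, it is singly bonded to the imine carbon C2, and it is doubly bonded to C9. C9 bears a methoxy group and one hydrogen. In the product, `[H]/N=[CH:2]\[CH:9](OC)[C-:7]=[NH2+:8]`, C2 sits on C9, and C7 is left with two neighbours, C9 and N8, drawn with a negative formal charge on C7 and a positive one on N8. So C9-C2 forms and C7-C2 breaks. C2, C7 and C9 are the corners of a ring of three atoms at the transition state.

What would one say from the structures alone? A forecaster who saw no number reasoned that the reactant is a conjugated chain and that the product is a divalent carbon next to nitrogen. It reasoned that giving up the conjugation should be costly, and that the amino group should soften this cost. The forecaster expected the return shift to need a climb of its own on top of that, so the forward barrier should come out large. The forecaster argued that a climb of this kind should put the transition state near the product side. It thought that the hold of C7 on C2 should loosen to free C2 to swing across, so that C7-C2 would change before C9-C2. The forecaster pictured one continuous bridging motion, so the path should show no pause.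

Now we walk along the path. Two conventions come with us: bond orders are Wiberg bond orders in the IAO basis and charges are IAO charges, and unless something else is named, an energy here is an electronic energy at B3LYP-D3(BJ)/def2-SVP in the gas phase, and a barrier is counted from the minimum at the reactant end of the path.

Look at the triangle on the reactant side of the stretch, at the distance from C2 to each of its two partners: at 26% of the stretch of the path in which the bonds change the electronic energy at B3LYP-D3(BJ)/def2-SVP in the gas phase is 39.1 kcal/mol above the minimum at the reactant end of the path, with C9-C2 at 2.15 Å (bond order 0.11), C7-C2 at 1.50 Å (0.99).

Next we ask where the top of the path lies. The calculation gives a 56.9 kcal/mol barrier in electronic energy above the minimum at the reactant end of the path at B3LYP-D3(BJ)/def2-SVP in the gas phase. Beside it stands a 56.3 kcal/mol barrier in electronic energy above the minimum at the reactant end of the path at ωB97M-V/def2-TZVP//B3LYP-D3(BJ)/def2-SVP in the gas phase. On the height: the blind forecast of 55.0 kcal/mol for the barrier in electronic energy above the minimum at the reactant end of the path at B3LYP-D3(BJ)/def2-SVP in the gas phase was 1.9 kcal/mol too low, which counts as a hit.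

Where in the stretch does the top come? The calculation says that the transition state comes at 65% of the stretch of the path in which the bonds change. On the position: the blind forecast that the transition state would be late does not hold: judged by how far the bond changes have come, the transition state is central.

Do the two bonds of C2 change one by one? For each bond the calculation marks a midpoint: C9-C2 reaches half of its change at 60% of the stretch of the path in which the bonds change, and C7-C2 reaches half of its change at 67% of that stretch. On the sequence: the blind forecast that C7-C2 would change before C9-C2 along the path has the numbers leaning against it: they put C9-C2 ahead, though not by enough on every measure for a firm call.

Then go to the product end and look at the same two distances again: at 99% of the stretch of the path in which the bonds change the electronic energy at B3LYP-D3(BJ)/def2-SVP in the gas phase is 42.8 kcal/mol above the minimum at the reactant end of the path, with C9-C2 at 1.56 Å (bond order 0.90), C7-C2 at 2.22 Å (0.08).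

Is there any pause on the way? On the shape of the path: the blind forecast that the path would run in one stage holds: the path runs in one stage.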